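In the alkyne `CC(C)(C(F)(F)F)[C:5]#[CH:9]`, C5 carries a quaternary carbon with two methyl groups and a trifluoromethyl group, and the terminal carbon C9 carries one hydrogen. In `C[S:4][OH:2]`, S4 carries a methyl group and O2, and O2 carries H2. The reaction as drawn is `CC(C)(C(F)(F)F)[C:5]#[CH:9].C[S:4][OH:2]>>CC(C)(C(F)(F)F)/[CH:5]=[CH:9]/[S@:4](C)=[O:2]`.

As drawn, from left to right, this step is a syn addition of a sulfenic acid to an alkyne over five centres, giving the vinyl sulfoxide.

Which bonds change, and between which atoms? O2-H2 breaks. C5-H2 forms at the carbon that bears the quaternary group, and C9-S4 forms at the terminal carbon.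

What is new in the product `C[S@:4](=[O:2])/[CH:9]=[CH:5]/C(C)(C)C(F)(F)F`? C5-C9, a triple bond in the alkyne, is drawn here as a double bond. C5 bears the former H2 and the quaternary carbon, and C9 bears its hydrogen and S4. S4 bears the methyl group, C9 and a doubly bonded O2, and O2 bears no hydrogen.

What does the drawing give at the new double bond and at sulfur? The quaternary carbon and S4 stand trans across the double bond, and S4 is drawn as a stereocentre.

The geometries come from B3LYP-D3(BJ)/def2-SVP; the barriers, electronic energies in the gas phase, count from the separated molecules. This step's barrier reads 7.3 kcal/mol at B3LYP-D3(BJ)/def2-SVP and 9.1 kcal/mol at B3LYP-D3(BJ)/def2-TZVP, a move by +1.8 kcal/mol. Eight of ten of the 338 steps of its class computed alike show a move between +1.2 kcal/mol and +2.8 kcal/mol, with a median of +1.7 kcal/mol: this step lies inside that span. On a next step computed alike the B3LYP-D3(BJ)/def2-SVP barrier and the class's median together estimate the barrier that B3LYP-D3(BJ)/def2-TZVP would give, allowance 1.1 kcal/mol: for eight of ten or more of the counted steps the allowance was enough. Left as it stands, this step's 7.3 kcal/mol at B3LYP-D3(BJ)/def2-SVP lies 1.8 kcal/mol from its barrier at B3LYP-D3(BJ)/def2-TZVP; counting the median in, the sum is 9.0 kcal/mol, the distance 0.1 kcal/mol: within the allowance. This step belongs to the 338 steps counted.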